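How high is the barrier for this step, and how far does the number differ from level to level?

Start with the drawing: `COC(=O)[N:2]=[N+:8]=[N-:1].CCO[CH:6]=[C:4](C)C>>CCO[C@@H:6]1[N:2](C(=O)OC)[N:8]=[N:1][C:4]1(C)C`. In the azide, N2 carries the methoxycarbonyl group, and N8 stands between N2 and the terminal N1. In the alkene, C6 carries one hydrogen and the ethoxy group, while C4 carries two methyl groups. On the product side N2 is bonded to C6 and N1 to C4, so two new bonds form, N2-C6 and N1-C4. C6-C4 drops to a single bond, and so does N2-N8.

As drawn, from left to right, this step is a 1,3-dipolar cycloaddition of an azide to an alkene.

The saddle point and the minima on both sides were optimised at B3LYP-D3(BJ)/def2-SVP, and every other level here is a single point on those structures. At the saddle point the reacting atoms form a ring of five atoms. So what is open? How large is the effect of the dispersion term on the barrier? What does a change of both functional and basis set do to it? And what does the reaction energy come to at each level?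

For the numbers that come now, unless something else is named, an energy here is an electronic energy at B3LYP-D3(BJ)/def2-SVP in the gas phase and a barrier is counted from the separated molecules.

Take the shifts in turn, beginning with the dispersion term. At B3LYP-D3(BJ)/def2-SVP, in electronic energy, the D3(BJ) dispersion term lowers the barrier, counted from the separated molecules, by 7.7 kcal/mol. The remaining level differs in functional and in basis set, and here going from B3LYP-D3(BJ)/def2-SVP to M06-2X/def2-TZVP//B3LYP-D3(BJ)/def2-SVP, in electronic energy in the gas phase, raises the barrier, counted from the separated molecules, by 10.7 kcal/mol.

Now for the barriers themselves, in the same order. Level after level on the same structures (the saddle point and the minima on both sides, from B3LYP-D3(BJ)/def2-SVP), the barrier in electronic energy above the separated molecules in the gas phase reads 7.6 kcal/mol at B3LYP-D3(BJ)/def2-SVP, 15.3 kcal/mol at B3LYP/def2-SVP and 18.3 kcal/mol at M06-2X/def2-TZVP.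

The reaction energies come last, taken in that order again. First stands a -32.1 kcal/mol reaction energy between the separate, relaxed molecules of the two sides, in electronic energy at B3LYP-D3(BJ)/def2-SVP in the gas phase. Next comes a -24.3 kcal/mol reaction energy between the separate, relaxed molecules of the two sides, in electronic energy at B3LYP/def2-SVP//B3LYP-D3(BJ)/def2-SVP in the gas phase. Closing the series is a -31.5 kcal/mol reaction energy between the separate, relaxed molecules of the two sides, in electronic energy at M06-2X/def2-TZVP//B3LYP-D3(BJ)/def2-SVP in the gas phase.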